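`Fc1ccccc1[C@:5]12[CH:8]=[CH:10][C@H:9]([CH:1]=[CH:7]1)[CH2:11][CH2:2]2`

C5-C2 and C9-C11 are the bonds at issue in the reaction as drawn: `Fc1ccccc1[C@:5]12[CH:8]=[CH:10][C@H:9]([CH:1]=[CH:7]1)[CH2:11][CH2:2]2>>Fc1ccccc1-[c:5]1[cH:8][cH:10][cH:9][cH:1][cH:7]1.[CH2:11]=[CH2:2]`.

The step drawn here, read from left to right, is a retro-Diels-Alder loss of an alkene from a bicyclooctadiene to an arene.

What is the molecule on the left? It is a bicyclic diene, `Fc1ccccc1[C@:5]12[CH:8]=[CH:10][C@H:9]([CH:1]=[CH:7]1)[CH2:11][CH2:2]2`, with C5 and C9 as its two bridgeheads. Three bridges join them: C8 and C10, linked by a drawn double bond; C7 and C1, also linked by a drawn double bond; and the saturated pair C2 and C11.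

What sits at the reacting atoms? C5 carries a fluorophenyl group, with the fluorine on the ring carbon next to the one joined to C5. C9 carries one hydrogen atom. C2 and C11 are methylene carbons, each with two hydrogen atoms.

Which bonds are gone, and which are new? Two bonds break, C5-C2 and C9-C11, and these are the two that tie the saturated bridge to the bridgeheads. No pair of atoms that is unbonded on the left is bonded on the right. C2 and C11 are already joined, and C11-C2 rises to a double bond.

What stands on the right? One product is ethene, `[CH2:11]=[CH2:2]`, made of C2 and C11. The other is a fluorobiphenyl, `Fc1ccccc1-[c:5]1[cH:8][cH:10][cH:9][cH:1][cH:7]1`, in which C5, C8, C10, C9, C1 and C7 form a six-membered benzene ring. C8-C10 and C1-C7, drawn double on the left, and C5-C8, C5-C7, C10-C9 and C9-C1, drawn single there, are ring bonds of that arene.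

The two reaction energies told here are taken between the separate, relaxed molecules of the two sides, as the product side's energy less the reactant side's; energies, geometries and harmonic frequencies alike come from B3LYP-D3(BJ)/def2-SVP, gas phase; the class is one in which one molecule becomes two.

This step has an electronic reaction energy of -6.6 kcal/mol; with zero-point energy it stands at -10.7 kcal/mol: a correction of -4.1 kcal/mol.

The correction is a change in zero-point energy, the energy that every vibration keeps even at absolute zero: where one molecule splits, some of its vibrations turn into translation and rotation of the two parts, which takes from the product side's zero-point energy.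

Taking every class together, over 8,144 computed steps in which one molecule becomes two, none larger than 24 non-hydrogen atoms, the middle one of the corrections is -3.8 kcal/mol; four in five stay between -5.0 kcal/mol and -2.4 kcal/mol; where no class is known, take 3.8 kcal/mol off the electronic reaction energy and keep a margin of 1.4 kcal/mol.

Narrowed to this class (149 counted steps) the median correction is -4.4 kcal/mol and four in five fall between -4.9 kcal/mol and -3.6 kcal/mol; the step told here stands inside that range.

To estimate the reaction energy with zero-point energy of a further step of this class, take 4.4 kcal/mol off its electronic reaction energy and allow 0.8 kcal/mol (how far that range reaches from its median); the two margins come from how far the corrections scatter; the error of the level itself is in neither.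

The coarser rule, worked on this step, gives -10.4 kcal/mol where the calculation has -10.7 kcal/mol: 0.3 kcal/mol apart, inside the coarser rule's margin of 1.4 kcal/mol.

By the class's rule the estimate is -6.6 kcal/mol less 4.4 kcal/mol, or -11.0 kcal/mol: a gap of 0.3 kcal/mol to the computed -10.7 kcal/mol, inside that rule's margin of 0.8 kcal/mol; here the two rules come equally near.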